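Question: what does "the barrier" mean for the exo cycloaddition `F[C:8]([CH:2]=[CH2:6])=[CH2:3].O=C1C=CC(=O)[CH:7]=[C:9]1Br>>O=C1C=CC(=O)[C@@H:7]2[CH2:6][CH:2]=[C:8](F)[CH2:3][C@:9]12Br`, and how does its value depend on the kind of energy and on the starting point of the count?

Start with the groups on the reacting atoms. In the diene `F[C:8]([CH:2]=[CH2:6])=[CH2:3]`, C8 carries the fluorine, C2 carries a hydrogen, and C6 and C3 are the two methylene ends. In the quinone `O=C1C=CC(=O)[CH:7]=[C:9]1Br`, C9 carries the bromine, C7 carries a hydrogen, and each of the two is bonded to a carbonyl carbon. C6-C7 forms and C3-C9 forms. C2-C8 rises to a double bond, while C6-C2, C8-C3 and C7-C9 each drop to a single bond. The reacting atoms form a ring of six atoms at the transition state.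

The forecaster reasoned that the two carbonyl groups make the quinone double bond a good acceptor partner, and that the fluorine acts as a mild donor toward C3. It reasoned that this polarity pairing should ease the climb. The forecaster thought that the bromine on C9 would weaken the bonding at the transition state, and that making a quaternary carbon there would carry a cost. For the reaction energy, the forecaster expected the trade of two pi bonds for two sigma bonds to release energy, tempered by the expected loss of conjugation in the quinone.

On conventions: what follows is electronic energy at ωB97M-V/def2-TZVP on geometries from B3LYP-D3(BJ)/def2-SVP in the gas phase wherever nothing else is named, with each barrier counted from the separated molecules. The calculation gives a barrier in electronic energy above the separated molecules at ωB97M-V/def2-TZVP//B3LYP-D3(BJ)/def2-SVP in the gas phase that comes to 18.4 kcal/mol. The blind forecast of 18.0 kcal/mol for the barrier in electronic energy above the separated molecules at ωB97M-V/def2-TZVP//B3LYP-D3(BJ)/def2-SVP in the gas phase was 0.4 kcal/mol too low, which counts as a hit. Between the two sides lies a reaction energy in electronic energy between the separate, relaxed molecules of the two sides at ωB97M-V/def2-TZVP//B3LYP-D3(BJ)/def2-SVP in the gas phase that comes to -45.9 kcal/mol. As for that energy, the blind forecast of -34.0 kcal/mol for the reaction energy in electronic energy between the separate, relaxed molecules of the two sides at ωB97M-V/def2-TZVP//B3LYP-D3(BJ)/def2-SVP in the gas phase was 11.9 kcal/mol too high.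

Now the kind of energy. With the vibrational ground level included, going from electronic energy to electronic energy with zero-point energy at B3LYP-D3(BJ)/def2-SVP in the gas phase raises the barrier, counted from the separated molecules, by 1.2 kcal/mol. The enthalpy of activation is the difference in heat content between the transition state and its starting point, thermal terms included. For this step, going from electronic energy to enthalpy at B3LYP-D3(BJ)/def2-SVP in the gas phase moves the barrier, counted from the separated molecules, by 0.6 kcal/mol, which counts as about the same. The computed enthalpy value is a barrier in enthalpy above the separated molecules at ωB97M-V/def2-TZVP//B3LYP-D3(BJ)/def2-SVP in the gas phase that comes to 19.0 kcal/mol. Next comes a barrier in free energy (harmonic, 1 atm) above the separated molecules at ωB97M-V/def2-TZVP//B3LYP-D3(BJ)/def2-SVP in the gas phase that comes to 33.3 kcal/mol. Treating the low modes differently yields a barrier in free energy (low modes after Grimme, 1 atm) above the separated molecules at ωB97M-V/def2-TZVP//B3LYP-D3(BJ)/def2-SVP in the gas phase that comes to 33.8 kcal/mol. Changing the standard state leaves a barrier in free energy (harmonic, 1 M) above the separated molecules at ωB97M-V/def2-TZVP//B3LYP-D3(BJ)/def2-SVP in the gas phase that comes to 31.4 kcal/mol.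

Finally the starting point of the count. The two partners can form a complex, and from there the saddle point stands at a barrier in electronic energy above the complex of the two partners at ωB97M-V/def2-TZVP//B3LYP-D3(BJ)/def2-SVP in the gas phase that comes to 21.6 kcal/mol. The free-energy counterpart is a barrier in free energy (harmonic, 1 M) above the complex of the two partners at ωB97M-V/def2-TZVP//B3LYP-D3(BJ)/def2-SVP in the gas phase that comes to 25.4 kcal/mol. At the level of the geometries, counted from the complex of the two partners the barrier in electronic energy at B3LYP-D3(BJ)/def2-SVP in the gas phase is 5.3 kcal/mol higher than counted from the separated molecules. The depth of the complex is no sharp number here: in a double-zeta basis close partners borrow each other's basis functions, and that lowers both the complex and the transition state by a few kcal/mol against the separated molecules.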